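What the forecaster could see: the structures, the bonds that change, the level, the medium and the question asked. What it could not see: any number from the calculation. So these notes start where it started, with the drawing.

The step: `C[Si:2](C)(C)[O:7]/[CH:8]=[CH:1]\[CH:5]=[N:9]\C(F)(F)F>>C[Si:2](C)(C)[N:9](C(F)(F)F)/[CH:5]=[CH:1]\[CH:8]=[O:7]`.

As drawn, from left to right, this step is a 1,5-shift of a silyl group from oxygen to nitrogen.

Reading the left side: Si2 carries three methyl groups and is bonded to O7. O7 is bonded to C8, C8 is double-bonded to C1, C1 is joined to C5, and C5 is double-bonded to N9, which carries the trifluoromethyl group. On the right side Si2 is bonded to N9, and O7 is double-bonded to C8. One bond forms, N9-Si2, and one bond breaks, O7-Si2. Along the chain C5-C1 rises to a double bond and C8-O7 rises to a double bond, while N9-C5 drops to a single bond and C1-C8 drops to a single bond.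

From these structures the forecaster reasoned that the cis chain would hold O7 and N9 on the same side. It pictured a cyclic arrangement through which the silyl group could pass across. It expected silicon to expand to five-coordinate, with O7 and N9 in the apical positions. The forecaster judged that the trifluoromethyl group would make N9 a poor base and a reluctant nucleophile toward silicon. That should push the barrier up, and the need to organise the chain should add to it. The forecaster assumed that the silicon-oxygen bond would be the stronger of the two bonds to silicon. It concluded that the step should be close to thermoneutral or slightly uphill, which should bring the transition state to a central position. Silicon should then lie roughly midway between the two heteroatoms. O7-Si2 should be clearly stretched but still substantial, and N9-Si2 should be the longer of the pair.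

Now the height of the climb. One convention comes along with it: barriers are counted from the minimum at the reactant end of the path; unless something else is named they are given in free energy (harmonic, 1 atm), in the gas phase, at ωB97M-V/def2-TZVP//B3LYP-D3(BJ)/def2-SVP. The calculation gives a barrier of 17.9 kcal/mol in free energy (harmonic, 1 atm) above the minimum at the reactant end of the path at ωB97M-V/def2-TZVP//B3LYP-D3(BJ)/def2-SVP in the gas phase. The blind forecast of 25.0 kcal/mol for the barrier in free energy (harmonic, 1 atm) above the minimum at the reactant end of the path at ωB97M-V/def2-TZVP//B3LYP-D3(BJ)/def2-SVP in the gas phase was 7.1 kcal/mol too high.

Next the two bonds at silicon, starting from the one that breaks. The optimised structure has an O7-Si2 distance of 1.73 Å at the reactant end of the path and an O7-Si2 distance of 1.93 Å at the transition state. The forecast of 1.98 Å for O7-Si2 was 0.05 Å too long, which counts as a hit.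

Now the bond to nitrogen. The computed path has an N9-Si2 distance of 1.86 Å at the product end of the path and an N9-Si2 distance of 2.15 Å at the transition state. The forecast of 2.15 Å for N9-Si2 was exactly right, which counts as a hit.

Then the motion at the saddle point itself, where the calculation finds a single imaginary frequency of 126i cm-1. Of the stretching of the two forming and breaking bonds in the imaginary mode, N9-Si2 makes up 70%.

For the electronic side, the charges are IAO charges and the bond orders are of Wiberg's kind, in the IAO basis, at B3LYP-D3(BJ)/def2-SVP. Around silicon the transition state shows an N9-Si2 bond order of 0.42 at the transition state and an O7-Si2 bond order of 0.44. Along the chain there is a C5-C1 bond order of 1.38 beside a C1-C8 bond order of 1.39. The two ends of the chain have a C8-O7 bond order of 1.43 and an N9-C5 bond order of 1.46.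

Charges next, each pair running from the reactant end to the saddle point. Si2 has a charge of 1.29 e on Si2 at the reactant end of the path and a charge of 1.20 e on Si2 at the transition state. O7 has a charge of -0.51 e on O7 at the reactant end of the path and a charge of -0.45 e on O7 at the transition state. N9 has a charge of -0.36 e on N9 at the reactant end of the path and a charge of -0.36 e on N9 at the transition state.

How far has the silyl transfer come at the saddle point? N9-Si2 has made 58% of its change in bond order, and O7-Si2 has made 36% of its change in bond order. The two forming and breaking bonds have made 47% of their change in bond order on average. For the pair the calculation has a synchronicity of 0.77 at the transition state. The blind forecast that the transition state would be central holds: this is a central transition state.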